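What has to be made, and what has to be lost, in `C[C:5]1=[CH:4][CH:8]=[CH:2]C1.FC(F)[CH:1]=[O:7]>>C[C@:5]12C[C@H:2]([CH:8]=[CH:4]1)[C@H:1](C(F)F)[O:7]2`? Two bonds form, C2-C1 and C5-O7. C1-O7 drops to a single bond. In the diene `C[C:5]1=[CH:4][CH:8]=[CH:2]C1`, C2-C8 and C4-C5 each drop to a single bond, and C8-C4 rises to a double bond. The reacting atoms C1, C2, C8, C4, C5 and O7 form a ring of six atoms at the transition state, and that holds for all four members of this series.

What exactly differs between those members? The diene stays the same throughout. It is a five-membered ring in which C2 and C5 are the two ends, joined through one methylene carbon, and C5 bears a methyl group. The variation sits on the other partner, an aldehyde whose carbon is C1 and whose oxygen is O7. The difluoromethyl member brings `[O:7]=[CH:1]C(F)F`, the oxazol-2-yl member `[O:7]=[CH:1]c1ncco1`, the 1,3-dioxolan-2-yl member `[O:7]=[CH:1]C1OCCO1` and the acetoxymethyl member `CC(=O)OC[CH:1]=[O:7]`. In each, the group is bonded directly to C1, one of the atoms that takes up a new bond.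

What, then, can be read from the drawings about the atom attached to C1? In the difluoromethyl member it is a carbon bearing two fluorines. In the 1,3-dioxolan-2-yl member it is a ring carbon bearing two oxygens. In the oxazol-2-yl member it is a ring carbon bearing one oxygen and one nitrogen, with a double bond to that nitrogen. In the acetoxymethyl member it is a methylene carbon bearing one oxygen, the oxygen of an ester. Three members thus put two heteroatoms on that carbon, and one puts a single heteroatom there. The two ring groups are both five-membered. None of this says how high any barrier is, and a sceptic has to ask for that separately.

In what terms is a barrier counted? The setting, unless another is named: electronic energy, ωB97M-V/def2-TZVP//B3LYP-D3(BJ)/def2-SVP, the gas phase, with a barrier measured from the separated molecules.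

How high is the climb? Start with the first two partners: in the calculation, the barrier in electronic energy above the separated molecules at ωB97M-V/def2-TZVP//B3LYP-D3(BJ)/def2-SVP in the gas phase for the difluoromethyl member, 9.4 kcal/mol, is lower than that for the oxazol-2-yl member, 13.2 kcal/mol. Turning to the other two, the barrier in electronic energy above the separated molecules at ωB97M-V/def2-TZVP//B3LYP-D3(BJ)/def2-SVP in the gas phase for the acetoxymethyl member, 14.9 kcal/mol, is higher than that for the 1,3-dioxolan-2-yl member, 10.4 kcal/mol. Across all four members the calculation spans a range of 5.5 kcal/mol between the lowest and the highest value of the barrier in electronic energy above the separated molecules at ωB97M-V/def2-TZVP//B3LYP-D3(BJ)/def2-SVP in the gas phase in the series.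

Which other quantity changes along with the barrier from member to member? Each candidate has to be tested alone. The reaction energy is the first candidate. The calculation arranges the members in rising order of the reaction energy in electronic energy between the separate, relaxed molecules of the two sides at ωB97M-V/def2-TZVP//B3LYP-D3(BJ)/def2-SVP in the gas phase: the difluoromethyl member, -21.2 kcal/mol; the 1,3-dioxolan-2-yl member, -18.3 kcal/mol; the acetoxymethyl member, -16.3 kcal/mol; the oxazol-2-yl member, -14.9 kcal/mol. Does the reaction energy go along with the barrier here?

Among the four members, in four of the five pairs that differ in both, the lower barrier in electronic energy above the separated molecules at ωB97M-V/def2-TZVP//B3LYP-D3(BJ)/def2-SVP in the gas phase goes with the lower reaction energy between the separate, relaxed molecules of the two sides, in the other one with the higher.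

Now the distances at the transition state, one forming bond at a time. The calculation has C2-C1 measuring 1.94 Å at the transition state of the difluoromethyl member and C2-C1 measuring 1.98 Å at the transition state of the oxazol-2-yl member. The optimised structures of the other two have C2-C1 measuring 1.91 Å at the transition state of the 1,3-dioxolan-2-yl member and C2-C1 measuring 1.95 Å at the transition state of the acetoxymethyl member. Does the C2-C1 distance go along with the barrier here?

Among the four members, in every pair that differs in both, the lower barrier in electronic energy above the separated molecules at ωB97M-V/def2-TZVP//B3LYP-D3(BJ)/def2-SVP in the gas phase goes with the shorter C2-C1 distance at the transition state; in two further pairs the barrier differs though that distance does not.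

The other forming bond is C5-O7. Its distances stand in rising order of the length of C5-O7 at the transition state: the oxazol-2-yl member, 2.03 Å; the acetoxymethyl member, 2.12 Å; the difluoromethyl member, 2.18 Å; the 1,3-dioxolan-2-yl member, 2.23 Å. Does the C5-O7 distance go along with the barrier here?

Among the four members, in four of the five pairs that differ in both, the lower barrier in electronic energy above the separated molecules at ωB97M-V/def2-TZVP//B3LYP-D3(BJ)/def2-SVP in the gas phase goes with the longer C5-O7 distance at the transition state, in the other one with the shorter.

Distances say where atoms stand, and the bonding itself needs a second measure. Here the bond orders are of Wiberg's kind, in the IAO basis, at B3LYP-D3(BJ)/def2-SVP.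

Where on the path does the saddle point stand? The transition state is central in all four members. And how far have the new bonds come? The two forming bonds have made 41% of their change in bond order on average at the transition state of the difluoromethyl member, and the two forming bonds have made 46% of their change in bond order on average at the transition state of the oxazol-2-yl member. Likewise, the two forming bonds have made 40% of their change in bond order on average at the transition state of the 1,3-dioxolan-2-yl member, and the two forming bonds have made 43% of their change in bond order on average at the transition state of the acetoxymethyl member.

How evenly do the two bonds change? The calculation assigns a synchronicity of 0.71 at the transition state of the difluoromethyl member and a synchronicity of 0.85 at the transition state of the oxazol-2-yl member. The other pair carries a synchronicity of 0.66 at the transition state of the 1,3-dioxolan-2-yl member and a synchronicity of 0.75 at the transition state of the acetoxymethyl member.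

Which of the two forming bonds has come further? At the transition state of the difluoromethyl member, C2-C1 is further along than C5-O7. Likewise, at the transition state of the 1,3-dioxolan-2-yl member, C2-C1 is further along than C5-O7, and C2-C1 is further along than C5-O7 at the transition state of the acetoxymethyl member.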